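Start with what the drawing shows, and trust nothing beyond it yet. The azide is `FC(F)(F)c1ccc([N:9]=[N+:5]=[N-:2])cc1`: N9 carries an aryl ring with a trifluoromethyl group para to the azide, N5 stands in the middle, and N2 is the terminal nitrogen. The alkene is `C/[CH:3]=[CH:7]\OC(F)(F)F`: C3 bears a methyl group, C7 bears the trifluoromethoxy group through its oxygen, and the two groups stand cis on the double bond.

What has to be known to begin with is which atoms can meet. Each end of the azide must find one end of the double bond, and there are two ways to pair them. On one path N9 joins C7 and N2 joins C3, placing the trifluoromethoxy-bearing carbon at the substituted nitrogen: `FC(F)(F)c1ccc([N:9]=[N+:5]=[N-:2])cc1.C/[CH:3]=[CH:7]\OC(F)(F)F>>C[C@@H:3]1[N:2]=[N:5][N:9](c2ccc(C(F)(F)F)cc2)[C@@H:7]1OC(F)(F)F`. On the other path N9 joins C3 and N2 joins C7, placing that carbon at the terminal nitrogen: `FC(F)(F)c1ccc([N:9]=[N+:5]=[N-:2])cc1.C/[CH:3]=[CH:7]\OC(F)(F)F>>C[C@@H:3]1[N:9](c2ccc(C(F)(F)F)cc2)[N:5]=[N:2][C@@H:7]1OC(F)(F)F`. On either path two bonds form, the double bond between C3 and C7 drops to a single bond, and N9-N5 drops to a single bond. In both transition states the reacting atoms form a ring of five atoms.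

What should one expect from these structures alone? The forecaster reasoned that the oxygen would give lone-pair density to the double bond, mainly toward C3. It reasoned that the trifluoromethyl group on that oxygen would damp this donation and that the methyl group on C3 would add a little. The forecaster thought that the para trifluoromethyl group would make the azide the electron-poor partner, and that N2 would be its electrophilic end. The forecaster judged that N9 would pair with the more electron-poor alkene carbon, C7. It reasoned that placing the trifluoromethoxy group beside the aryl group on N9 would take back part of that electronic bias. The forecaster expected that the path joining C3 to N2 and C7 to N9 would have the lower barrier.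

The energies now need a common footing: unless something else is named, barriers are counted from the separated molecules and given in electronic energy, in the gas phase, at ωB97M-V/def2-TZVP//B3LYP-D3(BJ)/def2-SVP. On the two barriers, the blind forecast that the trifluoromethoxy-bearing carbon at substituted nitrogen path would have the lower barrier does not hold: the barrier in electronic energy above the separated molecules at ωB97M-V/def2-TZVP//B3LYP-D3(BJ)/def2-SVP in the gas phase on the trifluoromethoxy-bearing carbon at substituted nitrogen path, 21.1 kcal/mol, and that on the trifluoromethoxy-bearing carbon at terminal nitrogen path, 22.0 kcal/mol, are about the same.

A sceptic asks next what the gap amounts to. The barrier in electronic energy above the separated molecules at ωB97M-V/def2-TZVP//B3LYP-D3(BJ)/def2-SVP in the gas phase of the trifluoromethoxy-bearing carbon at terminal nitrogen path and that of the trifluoromethoxy-bearing carbon at substituted nitrogen path lie 0.9 kcal/mol apart, which counts as about the same. Can a gap of that size pick out one path? The trifluoromethoxy-bearing carbon at substituted nitrogen path and the trifluoromethoxy-bearing carbon at terminal nitrogen path lie too close to name a winner.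

With the barriers in hand, the transition states themselves have to be compared, and the terms come next: by bond order is meant the Wiberg bond order in the IAO basis, by charge the IAO charge, at B3LYP-D3(BJ)/def2-SVP. Where does each saddle point stand on the way from the separated molecules to the ring? The transition state is early in both paths. Do the two paths part in how far the forming bonds have come, or in what the nitrogen ends carry? The two paths are about the same in the mean share of their change in bond order that the two forming bonds have made, the charge on N9 and the charge on N2, all at the transition state.

What, then, tells the two saddle points apart? One candidate is how evenly the two forming bonds progress. The synchronicity at the transition state of the trifluoromethoxy-bearing carbon at substituted nitrogen path, 0.84, is smaller than that at the transition state of the trifluoromethoxy-bearing carbon at terminal nitrogen path, 0.92. The other candidate is the charge on the two alkene carbons, a number that only the calculation supplies. The saddle point here has 0.07 e on C7 at the transition state of the trifluoromethoxy-bearing carbon at substituted nitrogen path and -0.14 e on C3. The same two atoms carry 0.03 e on C7 at the transition state of the trifluoromethoxy-bearing carbon at terminal nitrogen path and -0.10 e on C3.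

In the drawn products the two rings differ in where the trifluoromethoxy-bearing carbon stands. How do these products compare, each against the separated molecules? The reaction energy in electronic energy between the separate, relaxed molecules of the two sides at ωB97M-V/def2-TZVP//B3LYP-D3(BJ)/def2-SVP in the gas phase on the trifluoromethoxy-bearing carbon at terminal nitrogen path, -29.5 kcal/mol, is higher than that on the trifluoromethoxy-bearing carbon at substituted nitrogen path, -33.5 kcal/mol. A last comparison takes the same two saddle points: the barrier in electronic energy above the separated molecules at B3LYP-D3(BJ)/def2-SVP in the gas phase on the trifluoromethoxy-bearing carbon at substituted nitrogen path, 14.4 kcal/mol, is lower than that on the trifluoromethoxy-bearing carbon at terminal nitrogen path, 15.7 kcal/mol.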